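Which bonds have to be made and broken in `CC(C)c1ccc(/[N:6]=[CH:5]/[C:2](C)=[N+:1]=[N-:7])cc1>>CC(C)c1ccc(-[n:6]2[cH:5][c:2](C)[n:1][n:7]2)cc1`, and what does each molecule look like on its side of the arrow?

The one bond to make is N6-N7, between the imine nitrogen and the terminal nitrogen of the diazo group, and the other changes are changes of drawn order. As drawn, from left to right, this step is a ring closure of an alpha-diazoimine to a 1,2,3-triazole.

Take the left side, `C[C:2](/[CH:5]=[N:6]/c1ccc(C(C)C)cc1)=[N+:1]=[N-:7]`, first. It is an open chain. N6 carries a benzene ring, and that ring bears an isopropyl group para to N6. N6 is double-bonded to C5, which holds one hydrogen and a single bond to C2. C2 carries a methyl group and a double bond to N1, and N1 is in turn double-bonded to N7. The drawing puts a formal plus charge on N1 and a formal minus charge on N7, which has N1 as its sole partner.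

Now the right side, `Cc1cn(-c2ccc(C(C)C)cc2)nn1`. This product is a five-membered ring of three nitrogens and two carbons, neutral as drawn.

Within that ring, N6-C5 and C2-N1 drop to single bonds and C5-C2 rises to a double bond. No bond between the ring atoms is severed in the drawing. The substituents on the ring are the benzene ring on N6, the hydrogen on C5 and the methyl group on C2. N1 and N7 carry no substituent, so the new bond joins a bare nitrogen, N7, to the nitrogen that bears the benzene ring.

By reaction energy is meant the difference between the minima at the two ends of the path; the two levels differ in how the energy is computed, not in the structures: the geometries are those of B3LYP-D3(BJ)/def2-SVP; all energies are electronic energies in the gas phase. From M06-2X/def2-TZVP to ωB97M-V/def2-TZVP this step's reaction energy goes from -24.2 kcal/mol to -26.6 kcal/mol, a shift of -2.4 kcal/mol. For this class (38 counted steps), the median shift is -2.5 kcal/mol, with eight of ten between -2.6 kcal/mol and -2.3 kcal/mol; this step, one of those counted, lies inside that span. On a further step of the class, take 2.5 kcal/mol off the value at M06-2X/def2-TZVP, and the result estimates that step's reaction energy at ωB97M-V/def2-TZVP; 0.2 kcal/mol is the margin (how far that span reaches from its median); the margin is on the shift between the two levels alone, not on how accurate either level is. Applied to this step, the rule turns -24.2 kcal/mol into -26.7 kcal/mol (less 2.5 kcal/mol), against -26.6 kcal/mol at ωB97M-V/def2-TZVP, a gap of 0.1 kcal/mol, inside the margin.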